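`C[BH-:8](C)[N+:7](c1ccc(Cl)cc1)=[CH2:2]>>C[B:8](C)[N:7](c1ccc(Cl)cc1)[CH3:2]`

`CC(=O)OC[N+:7]([BH-:8](C)C)=[CH2:2]>>CC(=O)OC[N:7]([B:8](C)C)[CH3:2]`

One class holds both reactions shown: taken from left to right as drawn, either one is a hydride shift from boron to carbon in the Lewis adduct of a borane and an imine.

Both reactions involve the same four atoms, B8, H8, C2 and N7. On each left-hand side stands one molecule: B8 carries H8 and two methyl groups and is bonded to N7, and N7 is joined to the methylene carbon C2 by a double bond, with a formal negative charge on B8 and a formal positive charge on N7. On each right-hand side stands one molecule with no formal charges: B8 has only three neighbours, its two methyl groups and N7, and C2 is a methyl carbon on N7. The new bond on the right-hand side is H8-C2, the bond that is gone is B8-H8, and C2-N7, double on the left-hand side, is single on the right-hand side. The one group that is changed stands on N7, an atom whose bonds change, on both sides of each reaction. In the 4-chlorophenyl member it is a benzene ring attached to N7 through one ring carbon, with the chlorine para to that carbon. In the acetoxymethyl member it is a methylene carbon attached to N7 that bears the oxygen of an acetate ester. In either member, N7 separates the group's attached carbon from C2 and from B8.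

A reaction energy is, for both members, the difference between the reactant and the product, each at its lowest located minimum, left-hand side subtracted from right-hand side; the structures of reactants and products were optimised once, in the gas phase, and both media use them; which member has the lower, that is the more negative, reaction energy is said only for differences above 1.0 kcal/mol; the four reaction energies are electronic energies, computed at B3LYP-D3(BJ)/def2-SVP.

For the reaction energy in the gas phase the calculation returns -37.6 kcal/mol for the 4-chlorophenyl member and -39.8 kcal/mol for the acetoxymethyl member; the two differ by 2.2 kcal/mol, with the acetoxymethyl member the lower.

In a conductor-like polarizable continuum model of acetonitrile the reaction energy of the 4-chlorophenyl member is -33.2 kcal/mol and that of the acetoxymethyl member -34.7 kcal/mol: the acetoxymethyl member is lower in reaction energy by 1.5 kcal/mol.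

Run the acetoxymethyl member's reaction forwards and the 4-chlorophenyl member's backwards, on paper: the energy of that exchange is the acetoxymethyl member's reaction energy less the 4-chlorophenyl member's.

From the gas phase to the conductor-like model of acetonitrile, +4.4 kcal/mol is the shift of the 4-chlorophenyl member's reaction energy and +5.1 kcal/mol that of the acetoxymethyl member's; with its sign, the difference is -2.2 kcal/mol before and -1.5 kcal/mol after the change, 0.7 kcal/mol apart.

In this class, where 115 pairs of 80 reactions are counted, signs aside, the median is 5.5 kcal/mol for a reaction energy's shift and 0.6 kcal/mol for a difference's change, and 1.0 kcal/mol bounds the change in eight pairs out of ten; a lower member can be named in the gas phase in 79 pairs: in the conductor-like model of acetonitrile the same member is lower in 69, the other in none, and the call is too close in 10; this pair is part of that count.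

For a pair of the class that was not counted, the difference in the conductor-like model of acetonitrile can be put equal to the one in the gas phase, a rule that is off by 1.0 kcal/mol or less eight times out of ten; the lower member stays the lower in 69 of 79 pairs that can be ranked; the 0.6 kcal/mol of a difference compares with 5.5 kcal/mol for a reaction energy on its own: at least double; agreement between the two settings is counted; the accuracy of the continuum model is a separate matter.

Carried over unchanged, this pair's difference would be off by 0.7 kcal/mol, within the 1.0 kcal/mol allowed; in the gas phase as in the conductor-like model of acetonitrile, the lower reaction energy belongs to the acetoxymethyl member.

How often such an estimate holds was counted on some computed cases of the class; for further cases it may hold less often.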